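`COC[N:3]=[N+:1]=[N-:6].Fc1cccc([C:8]#[CH:4])c1>>COC[n:3]1[n:1][n:6][cH:4][c:8]1-c1cccc(F)c1`

`C[N:3]=[N+:1]=[N-:6].Fc1cccc([C:8]#[CH:4])c1>>C[n:3]1[n:1][n:6][cH:4][c:8]1-c1cccc(F)c1`

The two reactions drawn here belong to one class: read from left to right, each is a 1,3-dipolar cycloaddition of an azide to an alkyne.

What stays the same in both reactions is the alkyne, `[CH:4]#[C:8]c1cccc(F)c1`: a benzene ring with a fluorine and, meta to it, a terminal alkyne. C8 is the alkyne carbon on the ring, and C4 is the end carbon that carries the hydrogen. The azide chain is also common to both: N3 carries the substituent, N1 is the central nitrogen with the formal plus charge, and N6 is the end nitrogen with the formal minus charge. Two bonds form, N3-C8 and N6-C4, and no bond breaks as drawn. N3-N1, N1-N6 and C8-C4 all end up as ring bonds.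

The one change is the group on N3. The methoxymethyl member starts from the azide `COC[N:3]=[N+:1]=[N-:6]`, with a methylene carbon on N3, an oxygen on that carbon, and a methyl on the oxygen. The methyl member starts from the azide `C[N:3]=[N+:1]=[N-:6]`, with a plain methyl on N3. In each case the group stands directly on N3, an atom that takes on a new bond, and in the methoxymethyl member the oxygen lies two bonds from N3.

Each product is a triazole, a five-membered ring of N3, N1, N6, C4 and C8. C4 keeps its hydrogen and C8 keeps the fluorophenyl ring, and these two substituents, the fluorophenyl ring and the group on N3, stand on neighbouring ring atoms: `COCn1nncc1-c1cccc(F)c1` for the methoxymethyl member and `Cn1nncc1-c1cccc(F)c1` for the methyl member.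

Both kinds of energy are computed on one set of geometries, optimised at B3LYP-D3(BJ)/def2-SVP, with the harmonic frequencies from there; two barriers that lie 1.0 kcal/mol or less apart count as too close to call; either member's barrier starts from the separated molecules; every barrier below is computed at B3LYP-D3(BJ)/def2-SVP in the gas phase; a free energy here means 298.15 K and an ideal gas at 1 atm for every molecule; at the saddle point the two molecules move as one: of two molecules' translation and rotation only one molecule's is left, and the free energy counts that loss where the electronic energy does not. The barriers in electronic energy are 11.9 kcal/mol for the methoxymethyl member and 13.3 kcal/mol for the methyl member: the methoxymethyl member has the lower barrier, by 1.4 kcal/mol. For the methoxymethyl member the barrier in free energy is 25.3 kcal/mol, for the methyl member it is 26.0 kcal/mol: 0.7 kcal/mol apart, and so too close to call. The methoxymethyl member's barrier moves by +13.4 kcal/mol from electronic energy to free energy, the methyl member's by +12.7 kcal/mol: the gap (the methyl member's barrier less the methoxymethyl member's) goes from +1.4 kcal/mol to +0.7 kcal/mol and so moves by 0.7 kcal/mol. For the 697 pairs counted in this class, which 504 reactions make up, a single barrier moves by a median of 12.4 kcal/mol, the gap of a pair by a median of 0.5 kcal/mol, signs left aside; eight of ten gaps stay within 1.0 kcal/mol; where the gap is called in electronic energy, in 370 pairs, the order holds in free energy in 283, turns in 3 and is too close to call in 84; the class's count takes in this pair too. Should a further pair of this class come up, take the gap in electronic energy as the estimate of the gap in free energy, usually to within 1.0 kcal/mol; against a gap's 0.5 kcal/mol, a barrier's own median move is 12.4 kcal/mol: twice as much or more; the 1.0 kcal/mol comes from the spread of the gaps' moves and says nothing of the error of the harmonic treatment. For this pair the gap's move is 0.7 kcal/mol: within the 1.0 kcal/mol that covers eight cases of ten; the methoxymethyl member has the lower barrier in electronic energy; in free energy the two are too close to call.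

How often such an estimate holds was counted on some computed cases of the class; for further cases it may hold less often.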